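`COC(=O)c1ccc([S@:3](=O)[O:5][CH2:8][C:4]#[C:1]C)cc1`

A: The bonds change in a ring of five atoms: S3, O5, C8, C4 and C1. The step as drawn is `COC(=O)c1ccc([S@:3](=O)[O:5][CH2:8][C:4]#[C:1]C)cc1>>COC(=O)c1ccc([S:3](=O)([C:1](C)=[C:4]=[CH2:8])=[O:5])cc1`.

B: Name it.

A: As drawn, from left to right, this step is a [2,3] rearrangement of a propargyl sulfinate to an allenyl sulfone.

B: Read the left side for me, atom by atom.

A: S3 carries the benzene ring with its ester group, one oxygen drawn double, and O5 through a single bond. O5 is joined to the methylene carbon C8, C8 to C4, and C4 to C1 through a triple bond. C1 bears the methyl group.

B: Now the right side.

A: S3 still carries the benzene ring and its doubly drawn oxygen, and O5 is drawn double to S3 as well. C1 sits on S3 and keeps its methyl group. C1, C4 and C8 make up the allenyl unit, with C8 as its methylene end.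

B: Then list the changes in the ring.

A: C1-S3 forms and C8-O5 breaks. O5-S3 rises to a double bond, and so does C4-C8. C1-C4 is drawn triple on the left and double on the right.

B: Those are the drawings. Bring in the numbers.

A: From here on, what follows is electronic energy at B3LYP-D3(BJ)/def2-SVP in the gas phase, with each barrier counted from the minimum at the reactant end of the path, wherever nothing else is named. Also, by bond order is meant the Wiberg bond order in the IAO basis.

B: Give me C1-S3 and C8-O5 on the reactant side of the transition state.

A: 25% into the stretch of the path in which the bonds change, the electronic energy at B3LYP-D3(BJ)/def2-SVP in the gas phase stands at 29.2 kcal/mol above the minimum at the reactant end of the path; C1-S3 is 2.35 Å long (bond order 0.20), C8-O5 is 1.62 Å long (0.76).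

B: Where does the transition state lie?

A: The transition state comes at 40% of the stretch of the path in which the bonds change.

B: How high is it?

A: The climb comes out as a 33.6 kcal/mol barrier at B3LYP-D3(BJ)/def2-SVP in the gas phase, in electronic energy, above the minimum at the reactant end of the path. Right beside it stands a 32.4 kcal/mol barrier at ωB97M-V/def2-TZVP//B3LYP-D3(BJ)/def2-SVP in the gas phase, in electronic energy, above the minimum at the reactant end of the path.

B: Is that transition state early or late?

A: Early or late is judged here by the bond orders: on average the two forming and breaking bonds have come 46% of their way at the transition state (early under 40%, late over 60%), which makes it central; the place on the way, in per cent of the stretch, is a second measure.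

B: And C1-S3 and C8-O5 on the other side of the transition state?

A: 99% into the stretch of the path in which the bonds change, the electronic energy at B3LYP-D3(BJ)/def2-SVP in the gas phase stands at 13.1 kcal/mol above the minimum at the reactant end of the path; C1-S3 is 1.90 Å long (bond order 0.67), C8-O5 is 2.61 Å long (0.03). The point at 99% of that stretch is not the path's end: its energy stands 13.5 kcal/mol above the minimum at the product end of the path. The calculation gives a reaction energy of -0.4 kcal/mol at B3LYP-D3(BJ)/def2-SVP in the gas phase, in electronic energy, between the minima at the two ends of the path. The def2-SVP basis is too small for the bonds of oxidised sulfur. With the geometries unchanged, a better level, ωB97M-V/def2-TZVP, gives this step a reaction energy of -12.2 kcal/mol.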